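`Fc1ccccc1/[CH:6]=[CH:4]\[CH2:3][N:2]=[N+:7]=[N-:5]`

Bonds to settle: N5-C6 to make, N2-C3 to break, in the reaction as drawn: `Fc1ccccc1/[CH:6]=[CH:4]\[CH2:3][N:2]=[N+:7]=[N-:5]>>Fc1ccccc1[C@@H:6]([N:5]=[N+:7]=[N-:2])[CH:4]=[CH2:3]`. As drawn, from left to right, this step is a [3,3]-sigmatropic shift of an allylic azide (Winstein rearrangement). On the left stands `[N-:5]=[N+:7]=[N:2][CH2:3]/[CH:4]=[CH:6]\c1ccccc1F`, a single molecule: an allylic azide whose chain runs from an ortho-fluorophenyl ring through C6 and C4 to the methylene carbon C3, with the azide group tied to C3 through N2. C4-C6 is the double bond here, drawn cis, with the aryl ring on C6 and C3 on C4 on the same side of it. N5 is the terminal nitrogen of the azide and carries the formal minus charge; N7 is the central nitrogen and carries the formal plus. On the right stands `[CH2:3]=[CH:4][C@H:6]([N:5]=[N+:7]=[N-:2])c1ccccc1F`, again a single molecule and an isomer of the left side, with the azide group on C6. The new bond N5-C6 ties the former terminal nitrogen to the carbon that bears the aryl ring. N2-C3 is lost, and N2 becomes the terminal nitrogen with the formal minus charge. C3-C4 rises to a double bond and C4-C6 drops to a single bond. C3 ends as a terminal methylene, and the double bond is now detached from the aryl ring. C6 is a stereocentre in the product, drawn with one definite configuration; the reactant has none.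

The level is B3LYP-D3(BJ)/def2-SVP in the gas phase, for geometries and harmonic frequencies too; throughout this class one molecule becomes another; the two reaction energies told here are taken between the reactant and the product, each at its lowest located minimum, as the product side's energy less the reactant side's. In electronic energy the reaction energy is 2.7 kcal/mol, with zero-point energy 1.9 kcal/mol: this step's correction comes to -0.8 kcal/mol. With the count of molecules unchanged no vibration is won from free motion or lost to it; each vibration holds zero-point energy even at absolute zero, and the correction comes from how stiff the vibrations are on either side. Whatever the class, over 14,077 computed steps in which one molecule becomes another, the largest with 26 non-hydrogen atoms, around a median of 0.0 kcal/mol, four in five of the corrections lie from -0.9 kcal/mol to +1.8 kcal/mol; so a step of no known class is estimated by its electronic reaction energy unchanged, with 1.8 kcal/mol as the margin. Narrowed to this class (108 counted steps) the median correction is -0.5 kcal/mol and four in five fall between -0.9 kcal/mol and -0.3 kcal/mol; this step's own correction lies inside that range. The reaction energy with zero-point energy of a further step of this class is estimated by its electronic reaction energy less 0.5 kcal/mol, the margin being 0.4 kcal/mol, that range's farthest reach from its median; such a margin covers the correction alone and says nothing of how accurate either reaction energy is. On this step the coarser rule adds nothing: 2.7 kcal/mol against 1.9 kcal/mol computed, 0.8 kcal/mol apart, inside the coarser rule's margin of 1.8 kcal/mol. The class's rule yields 2.7 kcal/mol less 0.5 kcal/mol, that is 2.2 kcal/mol, and leaves 0.3 kcal/mol to the computed 1.9 kcal/mol: inside the class's margin of 0.4 kcal/mol; on this step the class's rule is the closer of the two.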